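Which bonds have to change when this diazo compound turns into the ring on the right of the arrow?

In `COC(OC)[C:6]([CH:4]=[CH2:7])=[N+:5]=[N-:8]>>COC(OC)[C:6]1=[CH:4][CH2:7][N:8]=[N:5]1` the bond to make is C7-N8, and the bond to undo is the double bond C7-C4. The step drawn here, read from left to right, is a 1,5-electrocyclisation of a vinyldiazo compound to a 3H-pyrazole.

Take the molecule on the left. C6 is the diazo carbon. It carries the chain of N5 and N8, with a positive formal charge on N5 in the middle and a negative formal charge on N8 at the end. C6 also bears two carbon groups. One is the vinyl group, whose inner carbon C4 bears one hydrogen and whose outer carbon C7 is a methylene end with two hydrogens. The other is a carbon with one hydrogen and two methoxy groups, and it stands on C6 on both sides of the arrow, untouched.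

The reacting atoms therefore make an open chain of five: C7, C4, C6, N5, N8. Its two ends are C7 and N8. C7-N8 forms between them, so the chain closes. C7-C4 drops to a single bond. C4-C6 rises to a double bond. No bond breaks outright as drawn: every atom keeps its neighbours and the one new bond comes on top.

The product is a five-membered ring of C6, C4, C7, N8 and N5 with no formal charges. In it C7 is a methylene carbon between C4 and N8, C4 keeps its hydrogen and has its double bond to C6, and N5 is joined to C6 by a single bond.

The geometries come from B3LYP-D3(BJ)/def2-SVP; the barriers, electronic energies in the gas phase, count from the reactant at its lowest located minimum. From B3LYP/def2-SVP to B3LYP-D3(BJ)/def2-SVP this step's barrier goes from 25.4 kcal/mol to 24.9 kcal/mol: by -0.5 kcal/mol. Over 54 steps of the class, computed alike, that change has a median of -0.3 kcal/mol; its middle eight tenths run from -0.7 kcal/mol to -0.1 kcal/mol: this step lies inside that span. Between B3LYP/def2-SVP and B3LYP-D3(BJ)/def2-SVP the class's median move is small, -0.3 kcal/mol: on a next step of this class computed alike it is the allowance that counts: 0.4 kcal/mol around the barrier at B3LYP/def2-SVP with the median added, as in eight of ten or more of these steps. For this step too the sum came within the allowance: 25.1 kcal/mol, 0.2 kcal/mol from its barrier at B3LYP-D3(BJ)/def2-SVP.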